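`Br[C:5]([CH:1]=[CH2:7])=[CH2:9].CC[CH:6]=[O:4]`

When the ethyl group on C6 is exchanged for a cyclopropyl group, what happens to the barrier and to the transition state of this ring closure? The reaction joins the diene `C=CC(=C)Br` to the carbonyl group of an aldehyde: `CCC=O` in the ethyl member and `O=CC1CC1` in the cyclopropyl member. For the ethyl member, the whole change reads `Br[C:5]([CH:1]=[CH2:7])=[CH2:9].CC[CH:6]=[O:4]>>CC[C@@H:6]1[CH2:7][CH:1]=[C:5](Br)[CH2:9][O:4]1`. C7-C6 and C9-O4 are the two new bonds, and they close the six-membered ring of `CC[C@@H:6]1[CH2:7][CH:1]=[C:5](Br)[CH2:9][O:4]1`. In the same step, C1-C5 rises to a double bond, while C7-C1, C5-C9 and C6-O4 each drop to a single bond.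

The varied group sits directly on C6, an atom that gains a bond. O4, the other end of the carbonyl group, is its neighbour's neighbour and gains a bond too. How high is the barrier with each group? How long is C7-C6, the bond at the varied carbon, at each transition state? And how long is C9-O4, one atom further from the group?

The level is ωB97M-V/def2-TZVP//B3LYP-D3(BJ)/def2-SVP in the gas phase and the energies are given in electronic energy, unless something else is named; a barrier is counted from the separated molecules. For the barrier itself, from the cyclopropyl member to the ethyl member the barrier in electronic energy above the separated molecules at ωB97M-V/def2-TZVP//B3LYP-D3(BJ)/def2-SVP in the gas phase goes down by 1.4 kcal/mol, from 29.3 kcal/mol to 27.9 kcal/mol.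

Now the two saddle points. The ethyl member's transition state is endo, with the reacting atoms in a ring of six atoms, and the optimised structure has 2.05 Å for C7-C6 and 2.00 Å for C9-O4 at the transition state of the ethyl member. The cyclopropyl member's transition state is endo, with its reacting atoms in a ring of six atoms, and has 2.06 Å for C7-C6 and 1.97 Å for C9-O4 at the transition state of the cyclopropyl member.

What do the charges on the reacting atoms add? By bond order is meant the Wiberg bond order in the IAO basis, by charge the IAO charge, at B3LYP-D3(BJ)/def2-SVP. The two members are about the same in the C7-C6 distance, the charge on C7, the charge on C9, the charge on C6 and the charge on O4, all at the transition state. As for the place of the saddle point along the path, the transition state is central in both members.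

Where does the step end? The reaction energy in electronic energy between the separate, relaxed molecules of the two sides at ωB97M-V/def2-TZVP//B3LYP-D3(BJ)/def2-SVP in the gas phase for the cyclopropyl member, -25.5 kcal/mol, is higher than that for the ethyl member, -27.9 kcal/mol. Finally, for the barrier once more, the barrier in electronic energy above the separated molecules at B3LYP-D3(BJ)/def2-SVP in the gas phase for the ethyl member, 22.8 kcal/mol, is lower than that for the cyclopropyl member, 24.4 kcal/mol.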